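Of the four atoms that take up new partners in `COC(=O)[C:1]#[N+:5][N-:8]C.CCOC[C:7]#[CH:3]>>CCOC[c:7]1[n:8](C)[n:5][c:1](C(=O)OC)[cH:3]1`, C1 carries a methyl ester group and N8 a methyl group in the nitrile imine, while C7 carries an ethoxymethyl group and C3 a hydrogen in the alkyne. The step drawn here, read from left to right, is a 1,3-dipolar cycloaddition of a nitrile imine to an alkyne. The nitrile imine `C[N-:8][N+:5]#[C:1]C(=O)OC` is an open chain running through C1, N5 and N8, with a triple bond C1-N5, a formal positive charge on N5 and a formal negative charge on N8. The alkyne `[CH:3]#[C:7]COCC` is an ethyl ether of propargyl alcohol, with its triple bond C3-C7 at the end of the chain. The product `CCOC[c:7]1[cH:3][c:1](C(=O)OC)[n:5][n:8]1C` is a pyrazole, a ring of five atoms that carries no formal charge. On the product side, C1-C3 is a new bond, joining the ester-bearing carbon to the hydrogen-bearing alkyne carbon. N8-C7 is the second new bond, joining the methylated nitrogen to the carbon with the ethoxymethyl group. No bond breaks as drawn: C1-N5 and C3-C7, triple on the left, are drawn double in a Kekulé form of the ring.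

All energies are electronic energies in the gas phase; each reaction energy is taken between the separate, relaxed molecules of the two sides; only the level of the energy changes: the geometries are those of B3LYP-D3(BJ)/def2-SVP. The reaction energy of this step is -117.5 kcal/mol at B3LYP-D3(BJ)/def2-SVP, -107.9 kcal/mol at B3LYP-D3(BJ)/def2-TZVP: the reaction energy shifts by +9.6 kcal/mol. For this class (384 counted steps), the shift has its median at +8.7 kcal/mol; +7.9 kcal/mol to +10.2 kcal/mol holds eight of ten; this step, one of those counted, lies inside that span. For a further step in this class, the class's rule gives its reaction energy at B3LYP-D3(BJ)/def2-TZVP as the one at B3LYP-D3(BJ)/def2-SVP plus 8.7 kcal/mol; the margin is 1.5 kcal/mol, that span's farthest reach from its median; it is the shift's spread that the margin measures: how near either level comes to the true value is another matter. Worked on this step, -117.5 kcal/mol plus 8.7 kcal/mol makes -108.8 kcal/mol, against -107.9 kcal/mol at B3LYP-D3(BJ)/def2-TZVP; 0.9 kcal/mol apart, inside the margin.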